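The ring of `COC(=O)[c:1]1c(=O)o[cH:9][cH:7][cH:2]1` carries the ester group on C1, right beside the lactone carbonyl, while C9, bonded to the ring oxygen, carries a hydrogen. In `FC(F)(F)C(F)(F)[CH:5]=[CH2:3]` the pentafluoroethyl group sits on C5, and C3 is the unsubstituted alkene end. The step as drawn: `COC(=O)[c:1]1c(=O)o[cH:9][cH:7][cH:2]1.FC(F)(F)C(F)(F)[CH:5]=[CH2:3]>>COC(=O)[C@@:1]12C(=O)O[C@@H:9]([CH:7]=[CH:2]1)[CH2:3][C@H:5]2C(F)(F)C(F)(F)F`. As drawn, from left to right, this step is a Diels-Alder reaction of a 2-pyrone with an alkene. C1-C5 and C9-C3 form as new bonds. C5-C3 drops to a single bond, and C2-C7 rises to a double bond.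

The forecaster reasoned that both partners were electron-poor and that their orbital match was weak. It reasoned that giving up the cyclic delocalization of the pyrone would cost energy too. The forecaster judged that joining the ester-bearing carbon to the carbon with the fluorinated chain would add a further penalty. The barrier should then exceed that of a well-matched pair. For the reaction energy, the forecaster reasoned that turning two pi bonds into two sigma bonds should pay. It expected the lost delocalization, the bridged skeleton and the new quaternary carbon to eat into that gain.

Energies are given in electronic energy at ωB97M-V/def2-TZVP//B3LYP-D3(BJ)/def2-SVP in the gas phase, unless something else is named, and a barrier is counted from the separated molecules. The calculation finds a barrier of 18.9 kcal/mol in electronic energy above the separated molecules at ωB97M-V/def2-TZVP//B3LYP-D3(BJ)/def2-SVP in the gas phase. The blind forecast of 28.0 kcal/mol for the barrier in electronic energy above the separated molecules at ωB97M-V/def2-TZVP//B3LYP-D3(BJ)/def2-SVP in the gas phase was 9.1 kcal/mol too high.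

Now the kind of energy, one step at a time. Next comes a barrier of 20.3 kcal/mol in electronic energy with zero-point energy above the separated molecules at ωB97M-V/def2-TZVP//B3LYP-D3(BJ)/def2-SVP in the gas phase. Enthalpy gives a barrier of 19.6 kcal/mol in enthalpy above the separated molecules at ωB97M-V/def2-TZVP//B3LYP-D3(BJ)/def2-SVP in the gas phase. The harmonic free energy brings a barrier of 35.0 kcal/mol in free energy (harmonic, 1 atm) above the separated molecules at ωB97M-V/def2-TZVP//B3LYP-D3(BJ)/def2-SVP in the gas phase.

The treatment of low modes after Grimme gives each vibration an entropy between that of a harmonic oscillator and that of a free rotor, closer to the rotor the softer the vibration, while zero-point energy and enthalpy stay harmonic. With it the saddle point stands at a barrier of 35.4 kcal/mol in free energy (low modes after Grimme, 1 atm) above the separated molecules at ωB97M-V/def2-TZVP//B3LYP-D3(BJ)/def2-SVP in the gas phase. Changing the standard state yields a barrier of 33.5 kcal/mol in free energy (low modes after Grimme, 1 M) above the separated molecules at ωB97M-V/def2-TZVP//B3LYP-D3(BJ)/def2-SVP in the gas phase. The harmonic counterpart is a barrier of 33.2 kcal/mol in free energy (harmonic, 1 M) above the separated molecules at ωB97M-V/def2-TZVP//B3LYP-D3(BJ)/def2-SVP in the gas phase.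

Now the level of theory, on unchanged geometries. The barrier in electronic energy above the separated molecules in the gas phase, always with the saddle point and the minima on both sides as optimised at B3LYP-D3(BJ)/def2-SVP, comes to 12.9 kcal/mol at B3LYP-D3(BJ)/def2-SVP, 24.9 kcal/mol at B3LYP/6-31G(d), 20.2 kcal/mol at B3LYP-D3(BJ)/def2-TZVP, 19.7 kcal/mol at ωB97X-D/6-311+G(d,p) and 18.9 kcal/mol at ωB97M-V/def2-TZVP. Set against the geometry's own level, going from B3LYP-D3(BJ)/def2-SVP to B3LYP/6-31G(d)//B3LYP-D3(BJ)/def2-SVP, in electronic energy in the gas phase, raises the barrier, counted from the separated molecules, by 12.0 kcal/mol. Likewise, going from B3LYP-D3(BJ)/def2-SVP to B3LYP-D3(BJ)/def2-TZVP//B3LYP-D3(BJ)/def2-SVP, in electronic energy in the gas phase, raises the barrier, counted from the separated molecules, by 7.3 kcal/mol. And going from B3LYP-D3(BJ)/def2-SVP to ωB97X-D/6-311+G(d,p)//B3LYP-D3(BJ)/def2-SVP, in electronic energy in the gas phase, raises the barrier, counted from the separated molecules, by 6.8 kcal/mol.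

Where does the step lead? The path ends with a reaction energy in electronic energy between the minima at the two ends of the path at ωB97M-V/def2-TZVP//B3LYP-D3(BJ)/def2-SVP in the gas phase that comes to -24.9 kcal/mol. It also shows a reaction energy in electronic energy between the minima at the two ends of the path at B3LYP-D3(BJ)/def2-SVP in the gas phase that comes to -19.3 kcal/mol. The step has a reaction energy in electronic energy between the separate, relaxed molecules of the two sides at ωB97M-V/def2-TZVP//B3LYP-D3(BJ)/def2-SVP in the gas phase that comes to -31.4 kcal/mol. The blind forecast of -21.0 kcal/mol for the reaction energy in electronic energy between the separate, relaxed molecules of the two sides at ωB97M-V/def2-TZVP//B3LYP-D3(BJ)/def2-SVP in the gas phase was 10.4 kcal/mol too high.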